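Question: for the rearrangement `C[C:5](C[N:1](C)[CH:9]=O)=[CH2:7]>>C[C:5]1([CH2:7][CH:9]=O)C[N:1]1C`, what would somebody forecast from the structures alone for the barrier, for two bond lengths at the transition state and for the position of that transition state, and what does the calculation give?

The forecaster could see the reactant `[CH2:7]=[C:5](C)C[N:1](C)[CH:9]=O`, the product `C[N:1]1C[C:5]1(C)[CH2:7][CH:9]=O` and the bonds that change. It could see no energy, no length and no bond order. The drawn structures say this much. In the reactant N1 carries a methyl group, the formyl carbon C9 and a methylene group that leads to C5. C5 bears a methyl group and is joined by a double bond to the terminal methylene carbon C7. In the product N1, C5 and the methylene carbon between them make up a ring of three atoms, and C7 links C5 to the formyl group. So C9-C7 forms, N1-C5 forms and N1-C9 breaks, while C5-C7 drops to a single bond. The four reacting atoms N1, C5, C7 and C9 form a ring at the transition state.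

On the barrier, the forecaster reasoned that N1 would have to give up its conjugation with the formyl group. It reasoned that N1 would end as a saturated amine inside a ring of three atoms. The forecaster thought that the double bond would be a further loss, and that the methyl group on C5 would offer only slight help to any positive character there. The forecaster pictured a compact and twisted four-centre array that should give poor orbital overlap. From these points it expected a barrier above those of ordinary pericyclic reactions.

On the position, the forecaster argued that a product without amide conjugation should lie above the reactant, so that the transition state should look like the product. The forecaster held that ring closure and attack on the formyl carbon would have to go a long way before the acyl bond lets go. The new C9-C7 bond was therefore expected to be fairly short already, and N1-C9 was expected to be only moderately stretched beyond its amide length.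

Now the calculation. The geometry of the saddle point comes out as 1.79 Å for C9-C7 and 1.85 Å for N1-C5 and 1.58 Å for N1-C9 at the transition state. For reference, the calculation gives N1-C9 measuring 1.37 Å at the reactant end of the path, and on the other side C9-C7 measuring 1.52 Å at the product end of the path. The saddle point has a single imaginary frequency of 479i cm-1. As for the shape of the path, the path runs in one stage.

How far has each bond changed? Here charges are IAO charges and bond orders are Wiberg bond orders in the IAO basis, at B3LYP-D3(BJ)/def2-SVP. By that count, C9-C7 stands at 64% of its change in bond order at the transition state. Next, N1-C5 stands at 48% of its change in bond order, and N1-C9 stands at 39% of its change in bond order. Across these bonds, on average the three forming and breaking bonds stand at 50% of their change in bond order.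

How high is the climb? A word on convention: what follows is electronic energy at ωB97M-V/def2-TZVP on geometries from B3LYP-D3(BJ)/def2-SVP in the gas phase wherever nothing else is named, with each barrier counted from the minimum at the reactant end of the path. The calculation gives a barrier of 67.5 kcal/mol in electronic energy above the minimum at the reactant end of the path at ωB97M-V/def2-TZVP//B3LYP-D3(BJ)/def2-SVP in the gas phase. For the whole step it gives a reaction energy of 23.9 kcal/mol in electronic energy between the minima at the two ends of the path at ωB97M-V/def2-TZVP//B3LYP-D3(BJ)/def2-SVP in the gas phase.

The verdicts, item by item. On the height: the blind forecast of 55.0 kcal/mol for the barrier in electronic energy above the minimum at the reactant end of the path at ωB97M-V/def2-TZVP//B3LYP-D3(BJ)/def2-SVP in the gas phase came out 12.5 kcal/mol too low. On the forming carbon-carbon bond: the blind forecast of 2.05 Å for C9-C7 at the transition state came out 0.26 Å too long. On the breaking amide bond: the forecast of 1.85 Å for N1-C9 came out 0.27 Å too long. On the position along the path: the blind forecast that the transition state would be late does not hold: the transition state is central.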